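`CC(C)(c1cccc(Cl)c1)[C:3]#[CH:4].Cl[B:1](Cl)[Cl:6]`

The bonds to be made are C4-B1 and C3-Cl6, and the bond to be broken is B1-Cl6, in the reaction `CC(C)(c1cccc(Cl)c1)[C:3]#[CH:4].Cl[B:1](Cl)[Cl:6]>>CC(C)(c1cccc(Cl)c1)/[C:3](=[CH:4]/[B:1](Cl)Cl)[Cl:6]`. As drawn, from left to right, this step is a haloboration of an alkyne, boron and the halogen adding to one side over four centres.

The four centres are B1 and Cl6 of the boron compound and C3 and C4 of the alkyne. The alkyne is a terminal one: C4 carries a hydrogen atom, and C3 is attached to a quaternary carbon. That quaternary carbon bears two methyl groups and a benzene ring, and the ring has a chlorine atom meta to the point of attachment. The second molecule is boron trichloride, in which B1 carries three chlorine atoms, one of them Cl6, and has no fourth substituent. Neither reactant has a formal charge. The two ends of the triple bond differ, and the drawing puts boron on the terminal carbon C4 and chlorine on the internal carbon C3. C4-C3, a triple bond in the alkyne, is a double bond in the product, an alkenyl dichloroborane. In it C3 bears Cl6 and the quaternary carbon, C4 bears B1 and its hydrogen atom, and B1 bears C4 and two chlorine atoms. Across the double bond, Cl6 and B1 stand cis to each other.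

Counted from the separated molecules: electronic energies, gas phase, geometries from B3LYP-D3(BJ)/def2-SVP throughout. The barrier of this step: 13.8 kcal/mol at M06-2X/def2-TZVP; 10.8 kcal/mol at ωB97M-V/def2-TZVP; the move, -3.0 kcal/mol. In its class the 87 steps computed alike have a median move of -2.5 kcal/mol; eight of ten moves range from -3.2 kcal/mol to -1.9 kcal/mol: this step lies inside that span. The rule to carry over to a next step of this class computed alike: barrier at M06-2X/def2-TZVP plus the class's median gives the barrier at ωB97M-V/def2-TZVP, within 0.7 kcal/mol for eight of ten or more of the steps counted. Taken as it is, this step's barrier at M06-2X/def2-TZVP misses the one at ωB97M-V/def2-TZVP by 3.0 kcal/mol; the sum with the median, 11.3 kcal/mol, is 0.5 kcal/mol off, within the allowance. This step is itself among the 87 steps counted.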